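How high is the barrier on each of the four paths open to one diene and one dienophile, and what sets their transition states apart?

All four paths start from the same two molecules, the diene `Br[C:3]([CH:4]=[CH2:7])=[CH2:1]` and the dienophile `COC(OC)/[CH:9]=[N:8]/C`. C3 carries the bromine, C9 the dimethoxymethyl group and N8 a methyl group. Two bonds form on every path, and each product holds a six-membered ring with N8 in it. In both orientations C9-N8 drops to a single bond, C1-C3 and C4-C7 drop to single bonds, and C3-C4 rises to a double bond. At each transition state the reacting atoms form a ring of six atoms.

The fork lies in which end of the diene meets which end of the dienophile. The meta orientation, drawn in `Br[C:3]([CH:4]=[CH2:7])=[CH2:1].COC(OC)/[CH:9]=[N:8]/C>>COC(OC)[C@H:9]1[CH2:1][C:3](Br)=[CH:4][CH2:7][N:8]1C`, joins C1 to C9 and C7 to N8, with the product `COC(OC)[C@H]1CC(Br)=CCN1C` on the endo meta path and `COC(OC)[C@@H]1CC(Br)=CCN1C` on the exo meta path. These products are mirror images, and each path gives both, so the hand drawn is arbitrary. The para orientation, drawn in `Br[C:3]([CH:4]=[CH2:7])=[CH2:1].COC(OC)/[CH:9]=[N:8]/C>>COC(OC)[C@H:9]1[CH2:7][CH:4]=[C:3](Br)[CH2:1][N:8]1C`, joins C7 to C9 and C1 to N8, and gives `COC(OC)[C@H]1CC=C(Br)CN1C`. Each orientation comes in an endo and an exo form, with the dimethoxymethyl group as reference. Which of the four has the lowest barrier? And are the two new bonds equally far along on each path?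

Bond orders are Wiberg bond orders in the IAO basis, at B3LYP-D3(BJ)/def2-SVP. For the energies, the setting, unless another is named: electronic energy, ωB97M-V/def2-TZVP//B3LYP-D3(BJ)/def2-SVP, the gas phase, with a barrier measured from the separated molecules.

Begin with the endo form of the meta orientation. C1-C9 has made 37% of its change in bond order at the transition state of the endo meta path, and C7-N8 has made 38% of its change in bond order. This path has a 23.1 kcal/mol barrier in electronic energy above the separated molecules at ωB97M-V/def2-TZVP//B3LYP-D3(BJ)/def2-SVP in the gas phase on the endo meta path.

Now the endo form of the para orientation, with its other pair of bonds. C7-C9 has made 38% of its change in bond order at the transition state of the endo para path, and C1-N8 has made 41% of its change in bond order. The calculation finds a 24.0 kcal/mol barrier in electronic energy above the separated molecules at ωB97M-V/def2-TZVP//B3LYP-D3(BJ)/def2-SVP in the gas phase on the endo para path.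

The exo form of the meta orientation makes the same bonds as its endo form. C1-C9 has made 31% of its change in bond order at the transition state of the exo meta path, and C7-N8 has made 44% of its change in bond order. This path shows a 20.7 kcal/mol barrier in electronic energy above the separated molecules at ωB97M-V/def2-TZVP//B3LYP-D3(BJ)/def2-SVP in the gas phase on the exo meta path.

The exo form of the para orientation remains. C7-C9 has made 28% of its change in bond order at the transition state of the exo para path, and C1-N8 has made 46% of its change in bond order. Its saddle point comes to a 22.1 kcal/mol barrier in electronic energy above the separated molecules at ωB97M-V/def2-TZVP//B3LYP-D3(BJ)/def2-SVP in the gas phase on the exo para path.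

Now the verdict. The exo meta path is favoured over the exo para path, of the paths computed: going from the exo meta path to the exo para path raises the barrier in electronic energy above the separated molecules at ωB97M-V/def2-TZVP//B3LYP-D3(BJ)/def2-SVP in the gas phase by 1.4 kcal/mol, from 20.7 kcal/mol to 22.1 kcal/mol. Across all four, the lowest barrier in electronic energy above the separated molecules at ωB97M-V/def2-TZVP//B3LYP-D3(BJ)/def2-SVP in the gas phase in the series is 20.7 kcal/mol, on the exo meta path, and the series covers a range of 3.3 kcal/mol between the lowest and the highest value of the barrier in electronic energy above the separated molecules at ωB97M-V/def2-TZVP//B3LYP-D3(BJ)/def2-SVP in the gas phase in the series. Within the meta pair, the barrier in electronic energy above the separated molecules at ωB97M-V/def2-TZVP//B3LYP-D3(BJ)/def2-SVP in the gas phase on the endo meta path, 23.1 kcal/mol, is higher than that on the exo meta path, 20.7 kcal/mol. Within the para pair, the barrier in electronic energy above the separated molecules at ωB97M-V/def2-TZVP//B3LYP-D3(BJ)/def2-SVP in the gas phase on the exo para path, 22.1 kcal/mol, is lower than that on the endo para path, 24.0 kcal/mol. Between the two endo forms, the barrier in electronic energy above the separated molecules at ωB97M-V/def2-TZVP//B3LYP-D3(BJ)/def2-SVP in the gas phase on the endo meta path, 23.1 kcal/mol, and that on the endo para path, 24.0 kcal/mol, are about the same.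

What sets the transition states apart? The first question is how evenly each path makes its two bonds: in rising order of the synchronicity at the transition state: the exo para path, 0.76; the exo meta path, 0.83; the endo para path, 0.96, and the endo meta path, 0.98, about the same. Bond by bond, C7-N8 and C1-C9 are about equally far along at the transition state of the endo meta path. On the para side, at the transition state of the endo para path, C1-N8 and C7-C9 are about equally far along. For the exo form of that orientation, at the transition state of the exo para path, C1-N8 is further along than C7-C9.

Where on the path do these saddle points stand? In the calculation, the transition state is early in all four paths.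

What remains is the product side: in rising order of the reaction energy in electronic energy between the separate, relaxed molecules of the two sides at ωB97M-V/def2-TZVP//B3LYP-D3(BJ)/def2-SVP in the gas phase: the exo para path, -38.1 kcal/mol; the endo para path, -35.8 kcal/mol, and the endo meta path, -35.6 kcal/mol, and the exo meta path, -35.6 kcal/mol, about the same.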